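The question: in the reaction `CC[C:8](=[C:10]=[O:4])[C:5](C)=[O:1].C[C:3](C(F)(F)F)=[O:2]>>CC[C:8]1=[C:5](C)[O:1][C@:3](C)(C(F)(F)F)[O:2][C:10]1=[O:4]`, which bonds change, how do they change relative to one another along the path, and how high is the barrier?

Start with the groups on the reacting atoms. In the first molecule, C8 carries an ethyl group and is doubly bonded to the ketene carbon C10, which in turn is doubly bonded to O4. C8 is also bonded to C5, and C5 bears a methyl group and the carbonyl oxygen O1. In the second molecule, C3 carries a methyl group and a trifluoromethyl group and is doubly bonded to O2. As drawn, O1-C3 and C10-O2 form. O1-C5, C8-C10 and C3-O2 each drop to a single bond, and C5-C8 rises to a double bond. The drawn product holds a six-membered ring.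

As drawn, from left to right, this step is a [4+2] cycloaddition of an alpha-oxoketene with a carbonyl compound to a 1,3-dioxin-4-one.

From the structures the forecaster reasoned that C10 would be the most electrophilic site in the system. It expected the lone pair on O2 to begin bonding to C10 at the outset, with O1-C3 only beginning at the transition state. The forecaster thought that the trifluoromethyl group would make C3 a good acceptor for O1, and that this attraction would pull the system through a single barrier with no second well. It reasoned that the reactive ketene and the polar forming bonds would make for a moderate barrier, and it expected a transition state near the middle of the path.

Now to the path itself. Energies are given in electronic energy at B3LYP-D3(BJ)/def2-SVP in the gas phase, unless something else is named, and a barrier is counted from the complex of the two partners. By bond order is meant the Wiberg bond order in the IAO basis.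

The two bonds to watch are O1-C3 and C10-O2: at 2% of the stretch of the path in which the bonds change the electronic energy at B3LYP-D3(BJ)/def2-SVP in the gas phase is 8.4 kcal/mol above the complex of the two partners, with O1-C3 at 2.34 Å (bond order 0.07), C10-O2 at 2.46 Å (0.05).

Where does the transition state lie? The transition state comes at 39% of the stretch of the path in which the bonds change. The blind forecast that the transition state would be central does not hold: judged by how far the bond changes have come, the transition state is early.

How high is this saddle point? The calculation gives a barrier in electronic energy above the complex of the two partners at B3LYP-D3(BJ)/def2-SVP in the gas phase that comes to 11.2 kcal/mol, beside a barrier in electronic energy above the complex of the two partners at ωB97M-V/def2-TZVP//B3LYP-D3(BJ)/def2-SVP in the gas phase that comes to 13.6 kcal/mol. On this height, the blind forecast of 14.0 kcal/mol for the barrier in electronic energy above the complex of the two partners at B3LYP-D3(BJ)/def2-SVP in the gas phase was 2.8 kcal/mol too high.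

Do O1-C3 and C10-O2 change one after the other? The blind forecast that C10-O2 would change before O1-C3 along the path does not hold: along the path O1-C3 and C10-O2 change together. O1-C3 and C10-O2 are about equally far along at the transition state. O1-C3 is half changed at 59% of the stretch of the path in which the bonds change, and C10-O2 is half changed at 61% of that stretch. As for the course of the path as a whole, the blind forecast that the path would run in one stage holds: along the path the bonds change in one stage.

Returning to O1-C3 and C10-O2, at 100% of the stretch of the path in which the bonds change the electronic energy at B3LYP-D3(BJ)/def2-SVP in the gas phase is 15.8 kcal/mol below the complex of the two partners, with O1-C3 at 1.44 Å (bond order 0.89), C10-O2 at 1.42 Å (0.91).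

The point at 100% of that stretch is not the path's end: its energy stands 7.3 kcal/mol above the minimum at the product end of the path. The step has a reaction energy of -23.1 kcal/mol in electronic energy between the minima at the two ends of the path at B3LYP-D3(BJ)/def2-SVP in the gas phase.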